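Read from the drawn structures, the reactant `[H]/N=[C:2](/N)[N:6]([N:5]=[NH2+])[C-:9](C)C` has N6 as its hub. N6 carries three substituents: the amidine carbon C2, which itself bears an imino nitrogen and an amino group; the nitrogen N5, which is doubly bonded to a terminal cationic nitrogen; and the carbon C9, drawn with a negative formal charge and holding two methyl groups. In the product `[H]/N=[C:2](/N)[N:5](N)[N:6]=[C:9](C)C` the amidine carbon is attached to N5, and both formal charges are gone from the drawing.

Four changes link the two structures. N5-C2 forms. C2-N6 breaks. C9-N6 rises to a double bond. The bond from N5 to the terminal nitrogen drops to a single bond. The amidine group thus moves from one nitrogen to its direct neighbour, and at the saddle point the reacting atoms C2, N5 and N6 form a ring of three atoms. The terminal nitrogen on N5, drawn as a cationic end in the reactant, appears as an amino group in the product.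

The structures say which bonds change but give no height for the climb. How high is the barrier for this shift of the amidine group, and how does the number move when the energy is evaluated again at other levels? For what comes next, the level is B3LYP-D3(BJ)/def2-SVP in the gas phase and the energies are given in electronic energy, unless something else is named; a barrier is counted from the minimum at the reactant end of the path. The saddle point and the minima on both sides were optimised there, and every other level enters as a single point on those geometries.

The shifts are taken before the absolute values. Going to the same functional with the dispersion term removed, set against B3LYP-D3(BJ)/def2-SVP, B3LYP/def2-SVP//B3LYP-D3(BJ)/def2-SVP lowers the barrier, counted from the minimum at the reactant end of the path, by 1.1 kcal/mol, both in electronic energy in the gas phase. For the remaining level, set against B3LYP-D3(BJ)/def2-SVP, ωB97M-V/def2-TZVP//B3LYP-D3(BJ)/def2-SVP lowers the barrier, counted from the minimum at the reactant end of the path, by 3.2 kcal/mol, both in electronic energy in the gas phase.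

What is shown is limited to these three levels and this one saddle point. As to the barriers themselves, keeping the structures of the saddle point and of the minima on both sides as B3LYP-D3(BJ)/def2-SVP gave them, the barrier in electronic energy above the minimum at the reactant end of the path in the gas phase is 28.7 kcal/mol at B3LYP-D3(BJ)/def2-SVP, 27.6 kcal/mol at B3LYP/def2-SVP and 25.4 kcal/mol at ωB97M-V/def2-TZVP.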